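Bonds to make and break in `c1c(c(=O)[nH]c(=O)n1[C@@H]1O[C@@H]([C@H](C1)OC(C)=O)[C:8](=O)[O-:6])F.[CH3:5][Br:4]>>C1[C@H](n2c(=O)[nH]c(=O)c(F)c2)O[C@@H]([C@H]1OC(=O)C)[C:8](=O)[O:6][CH3:5].[Br-:4]`: O6-C5 forms and C5-Br4 breaks. As drawn, the step is a substitution of halide by a carboxylate.

Reading the groups around those atoms. C5 carries three hydrogens and Br4, and nothing else. O6 is one of the two oxygens of the carboxylate on C8, and it bears the negative charge as drawn. The substrate holds a five-membered ring with one oxygen in it. C8 is attached to a ring carbon next to that ring oxygen; the neighbouring ring carbon on the other side carries an acetoxy group. The second carbon beside the ring oxygen holds a six-membered ring through nitrogen, and that ring bears fluorine. In the product, O6 links C8 to the methyl carbon C5 as an ester, and Br4 stands alone as the anion.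

Open questions. How long are the two reacting bonds at the saddle point, against their lengths in the drawn molecules? What angle do O6, C5 and Br4 make? Which partner gives electrons? How large is the barrier?

For scale, the calculation yields C5-Br4 of length 1.96 Å at the start of the path and O6-C5 at 1.45 Å at the product end. The saddle point shows lengths of 1.99 Å for O6-C5 and 2.39 Å for C5-Br4 in the transition structure. Its geometry around the methyl carbon has O6-C5-Br4 at 176° at the transition state.

Now the bonding at that same structure. One convention to note here: GFN2-xTB supplied both the charges and the Wiberg bond orders. The two reacting bonds come out with an O6-C5 bond order of 0.31 at the saddle and a C5-Br4 bond order of 0.59. C8-O6 is drawn single on both sides, so the drawing alone gives nothing on it. The computed value there is a C8-O6 bond order of 1.41.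

On the electrons: the substrate has given up charge at the transition state, and the bromomethane has taken up charge at the saddle point.

Energy comes last in these notes. The neural network potential OrbMol v2 gave structures and energies. For everything energetic here, barriers count from the partners' complex, as gas-phase electronic energy, except where stated. So how high is the climb? The step comes out with a barrier of 15.5 kcal/mol. The path was traced from a single starting conformer. The potential was fitted to ωB97M-V in def2-TZVPD.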